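Seeing `C[C@H]1C[N:6]([Si:7](C)(C)C)[C:1]1=[O:4]>>C[C@H]1C[N:6]=[C:1]1[O:4][Si:7](C)(C)C` on the board, the forecaster thought that the silicon on N6 could reach across to O4 in one move.

The step drawn here, read from left to right, is a 1,3-shift of a silyl group from nitrogen to oxygen.

Let us read the drawing slowly. The ring holds four atoms: N6, C1, a methylene carbon and the carbon that bears the methyl group. O4 is double-bonded to C1, and Si7 is bonded to N6 and carries three methyl groups. On the right-hand side Si7 is bonded to O4, N6 is double-bonded to C1, and the ring still holds four atoms. So Si7-N6 breaks and Si7-O4 forms, while N6-C1 rises to a double bond and C1-O4 drops to a single bond.

Now we retrace how the forecaster went on from this drawing. The forecaster pictured silicon bound to N6 and O4 at once in a bridging geometry. The forecaster reasoned that the large valence shell of silicon would tolerate such a bridge. It reasoned that the three methyl groups should raise the cost of that geometry slightly and should leave its nature alone. The forecaster argued that O4 should be nucleophilic enough to attack silicon because the lone pair on N6 would already be partly delocalized toward it. The forecaster judged that N6 in so small a ring would give up silicon willingly. The forecaster reasoned that the product should lie uphill of the reactant because it would carry a double bond inside the ring and lose the delocalization of the reactant. The forecaster concluded that the transition state should lie toward the product and be late. It expected the forming Si7-O4 to be already fairly short and the breaking Si7-N6 to be stretched well beyond its normal length. The forecaster guessed a figure for the barrier on top of those two lengths.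

Now we walk along the computed path. What lies between the two ends? The path has a single stage. The saddle point carries a single imaginary frequency of 263i cm-1. We ask what moves in that mode. Si7-O4 makes up 59% of the stretching of the two forming and breaking bonds in the imaginary mode, and Si7-N6 makes up 41% of the stretching of the two forming and breaking bonds in the imaginary mode.

Let us take the bond to nitrogen. On the nitrogen side the calculation has Si7-N6 measuring 1.78 Å at the reactant end of the path. Moving along the path we reach Si7-N6 measuring 2.15 Å at the transition state. The forecast of 2.15 Å for Si7-N6 is exactly the calculated value and counts as a hit.

Now the bond to oxygen. On this side the computed path ends at Si7-O4 measuring 1.73 Å at the product end of the path. Turning to the saddle point, the optimised structure has Si7-O4 measuring 2.07 Å at the transition state. The forecast of 1.95 Å for Si7-O4 is 0.12 Å shorter than the calculated value and counts as a hit.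

Lengths alone leave us wanting the electrons, so we ask how far each bond has come, and we fix our terms: charges are IAO charges and bond orders are Wiberg bond orders in the IAO basis, at B3LYP-D3(BJ)/def2-SVP. Let us write the charges in pairs, each atom beside its reactant value. We note a charge of 1.20 e on Si7 at the reactant end of the path and a charge of 1.20 e on Si7 at the transition state. For the nitrogen the board shows a charge of -0.46 e on N6 at the reactant end of the path and a charge of -0.41 e on N6 at the transition state. For the oxygen we write a charge of -0.47 e on O4 at the reactant end of the path and a charge of -0.51 e on O4 at the transition state.

Next come the bonds themselves. The two contacts of silicon carry an Si7-O4 bond order of 0.37 and an Si7-N6 bond order of 0.42. At C1 we read an N6-C1 bond order of 1.51 and a C1-O4 bond order of 1.36. Counted against the whole change, Si7-O4 stands at 53% of its change in bond order, and Si7-N6 stands at 48% of its change in bond order. On average the two forming and breaking bonds stand at 51% of their change in bond order, with a synchronicity of 0.95 at the transition state. Along the path Si7-O4 and Si7-N6 change together. On the position of the transition state along the path: the blind forecast that the transition state would be late does not hold: the transition state is central.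

We still owe the board its energies, and we settle how we count them: barriers are counted from the reactant at its lowest located minimum; unless something else is named they are given in free energy (low modes after Grimme, 1 M), in the gas phase, at ωB97X-D/def2-TZVP//B3LYP-D3(BJ)/def2-SVP. For the two sides of the drawn step the calculation has a reaction energy in free energy (low modes after Grimme, 1 M) between the separate, relaxed molecules of the two sides at ωB97X-D/def2-TZVP//B3LYP-D3(BJ)/def2-SVP in the gas phase that comes to 10.6 kcal/mol. For the height of the transition state we write down a barrier in free energy (low modes after Grimme, 1 M) above the reactant at its lowest located minimum at ωB97X-D/def2-TZVP//B3LYP-D3(BJ)/def2-SVP in the gas phase that comes to 38.6 kcal/mol. The blind forecast of 27.0 kcal/mol for the barrier in free energy (low modes after Grimme, 1 M) above the reactant at its lowest located minimum at ωB97X-D/def2-TZVP//B3LYP-D3(BJ)/def2-SVP in the gas phase lies 11.6 kcal/mol under the calculated value.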